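`C[S@:2](=O)c1ccc(OC(F)(F)F)cc1.C[C:5](=[O:1])[O:7][OH:9]`

At the sulfur atom S2 of the sulfoxide `C[S@:2](=O)c1ccc(OC(F)(F)F)cc1`, three groups sit as drawn: a methyl group, an oxygen atom and a benzene ring, and the drawing fixes the configuration at this centre. The ring bears a trifluoromethoxy group para to S2, and the two ring carbons next to the one bound to S2 carry hydrogen. The peracid `C[C:5](=[O:1])[O:7][OH:9]` is a short chain of reacting atoms: H9 sits on O9, O9 on O7 and O7 on C5, while C5 carries a methyl group and a double bond to O1. The reaction as drawn is `C[S@:2](=O)c1ccc(OC(F)(F)F)cc1.C[C:5](=[O:1])[O:7][OH:9]>>C[S@:2](=O)(c1ccc(OC(F)(F)F)cc1)=[O:9].C[C:5]([OH:1])=[O:7]`.

The step drawn here, read from left to right, is an oxidation of a sulfoxide to a sulfone by a peracid.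

Reading across the arrow, two bonds form, S2-O9 and H9-O1, and two break, O9-H9 and O9-O7. O9 leaves the peracid and ends on S2, which then carries four groups: the methyl group, the ring, the oxygen it already had, and O9. H9 passes from O9 to O1. In the same step, O7-C5 rises to a double bond and C5-O1 drops to a single bond. The two oxygens on C5 thus exchange their roles between the drawings: O1 is the carbonyl oxygen of the peracid and the hydroxyl oxygen of the product, and O7 is a peroxide oxygen in the peracid and the carbonyl oxygen of the product. The products are the sulfone `CS(=O)(=O)c1ccc(OC(F)(F)F)cc1` and the carboxylic acid `CC(=O)O`.

The four drawn changes share their atoms: O9 is an end of S2-O9, O9-H9 and O9-O7, and H9 is an end of O9-H9 and H9-O1. The methyl group on S2, the ring with its trifluoromethoxy group, and the methyl group on C5 come through the reaction with their drawn bonds unchanged. The question for this case is how far the forming and breaking bonds have come at the saddle point, and where that position stands among steps of the same class.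

Energies are electronic, at B3LYP-D3(BJ)/def2-SVP in the gas phase, counted from the complex of the two partners; how far a bond has come means the share made of its change in Wiberg bond order between the path's two ends. The step has a barrier of 15.9 kcal/mol and a reaction energy of -61.3 kcal/mol. At the saddle point S2-O9 measures 2.09 Å (bond order 0.35), H9-O1 measures 1.65 Å (bond order 0.15), O9-H9 measures 1.01 Å (bond order 0.71) and O9-O7 measures 1.81 Å (bond order 0.51). The 47 steps of its class, computed alike, have a median of 24% for how far the four forming and breaking bonds have come at the saddle point, and eight of ten lie between 21% and 26%; here it is 25% on the mean: this step lies at the upper edge of that span, within a point of its end. Up to a reaction energy of -64.1 kcal/mol, their median, these steps make up the more downhill half, with saddle points at a median of 23%; the other half at 25%: 2 points apart, the more downhill half the less far along, but step by step the tie is weak (a correlation of +0.46 between reaction energy and progress; under +0.50): in this class the two halves do not part clearly; this step is of the less downhill half. Its class beside two others computed alike, in the order of their median reaction energies; each gives that median and the median of how far the bonds have come at the saddle points: this step's own class, 47 steps: -64.1 kcal/mol, 24%; 221 steps of the kind a [3,3]-sigmatropic rearrangement of an allylic imidate to an amide (the Overman type): -20.4 kcal/mol, 44%; 35 steps of the kind a 1,3-dipolar cycloaddition of a nitrone to a carbonyl group: -6.6 kcal/mol, 47%. A next step of this step's class has 3 points to allow for around the class's median: eight of ten or more of its steps keep within that. The def2-SVP basis is too small for the bonds of oxidised sulfur. On the same geometries the more reliable ωB97M-V/def2-TZVP gives this step a reaction energy of -75.9 kcal/mol. At ωB97M-V/def2-TZVP the median reaction energy for this step's class would be about -78 kcal/mol in place of -64.1 kcal/mol.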